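A: In `N#Cc1ccc(/[N:4]=[CH:7]/[C:5]2=[C:2]([CH3:9])CCC2)cc1>>N#Cc1ccc([NH:4]/[CH:7]=[C:5]2/CCC[C:2]2=[CH2:9])cc1` the bond H9-N4 forms and the bond H9-C9 breaks.

B: One hydrogen moves from the methyl carbon C9 to N4. What happens to the atoms between them?

A: Read the two drawings. C7-N4 drops to a single bond and C2-C5 drops to a single bond. C5-C7 rises to a double bond and C9-C2 rises to a double bond. The ring through C2 and C5 has five atoms on both sides, and the cyano group stays on its benzene ring.

B: What class of step is this?

A: The step drawn here, read from left to right, is a [1,5] sigmatropic shift of hydrogen from a methyl group, cis to the imine carbon and facing the lone pair of nitrogen, to the nitrogen of a 1-azadiene, giving a dienamine.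

B: Where do the structures come from?

A: The saddle point and the minima on both sides were optimised at B3LYP-D3(BJ)/def2-SVP in the gas phase. Each other level is a single point on those geometries.

B: Then the open questions are plain. How high is the barrier at the level of the geometries? What is the reaction energy there? What do the other two levels give for each, and by how much does the barrier shift?

A: Unless something else is named, an energy here is an electronic energy at B3LYP-D3(BJ)/def2-SVP in the gas phase and a barrier is counted from the reactant at its lowest located minimum. For the hydrogen shift, the calculation gives a barrier of 28.5 kcal/mol at B3LYP-D3(BJ)/def2-SVP in the gas phase, in electronic energy, above the reactant at its lowest located minimum.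

B: And the product?

A: The step comes with a reaction energy of 4.2 kcal/mol at B3LYP-D3(BJ)/def2-SVP in the gas phase, in electronic energy, between the reactant and the product, each at its lowest located minimum.

B: Take B3LYP/def2-SVP next. What is the barrier there?

A: The single point delivers a barrier of 29.6 kcal/mol at B3LYP/def2-SVP//B3LYP-D3(BJ)/def2-SVP in the gas phase, in electronic energy, above the reactant at its lowest located minimum. For the product it delivers a reaction energy of 5.1 kcal/mol at B3LYP/def2-SVP//B3LYP-D3(BJ)/def2-SVP in the gas phase, in electronic energy, between the reactant and the product, each at its lowest located minimum. Set against B3LYP-D3(BJ)/def2-SVP, B3LYP/def2-SVP//B3LYP-D3(BJ)/def2-SVP raises the barrier, counted from the reactant at its lowest located minimum, by 1.1 kcal/mol; both barriers are in electronic energy in the gas phase.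

B: That leaves M06-2X/6-31G(d). What does that single point give for the same two quantities?

A: The saddle point stands at a barrier of 34.0 kcal/mol at M06-2X/6-31G(d)//B3LYP-D3(BJ)/def2-SVP in the gas phase, in electronic energy, above the reactant at its lowest located minimum. The product comes with a reaction energy of 8.3 kcal/mol at M06-2X/6-31G(d)//B3LYP-D3(BJ)/def2-SVP in the gas phase, in electronic energy, between the reactant and the product, each at its lowest located minimum. Set against B3LYP-D3(BJ)/def2-SVP, M06-2X/6-31G(d)//B3LYP-D3(BJ)/def2-SVP raises the barrier, counted from the reactant at its lowest located minimum, by 5.5 kcal/mol; both barriers are in electronic energy in the gas phase.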